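`COc1cccc(-c2cn[c:9]([N:4]=[N+:2]=[N-:6])[n:3]c2)c1`

A: The azide group hangs on C9 through N4, and ring nitrogen N3 stands directly beside C9. The methoxyphenyl group sits on the ring carbon across from C9. The step as drawn is `COc1cccc(-c2cn[c:9]([N:4]=[N+:2]=[N-:6])[n:3]c2)c1>>COc1cccc(-c2cn[c:9]3[n:4][n:2][n:6][n:3]3c2)c1`.

B: Which atoms have to meet?

A: N3 and N6. The new bond N3-N6 forms, and a five-membered ring closes through C9, N4, N2, N6 and N3. No bond breaks as drawn.

As drawn, from left to right, this step is an azide-tetrazole ring closure.

B: What would one expect from the structures alone?

A: The forecaster reasoned that the climb would pay for bending the azide and for disturbing the pyrimidine pi system. The forecaster judged the methoxyphenyl group too remote to perturb the lone pair of N3 much. For the balance, it reasoned that the closure would gain a new bond and a second ring, but that it would give up the terminal azide pi bonding. The electron-poor pyrimidine should count against the closure, and the gas phase should offer no polar help. The step should therefore run downhill.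

B: Then let us have the energies.

A: The level is ωB97M-V/def2-TZVP//B3LYP-D3(BJ)/def2-SVP in the gas phase and the energies are given in electronic energy, unless something else is named; a barrier is counted from the reactant at its lowest located minimum. For the closure, the calculation finds a 23.9 kcal/mol barrier in electronic energy above the reactant at its lowest located minimum at ωB97M-V/def2-TZVP//B3LYP-D3(BJ)/def2-SVP in the gas phase.

The blind forecast of 21.0 kcal/mol for the barrier in electronic energy above the reactant at its lowest located minimum at ωB97M-V/def2-TZVP//B3LYP-D3(BJ)/def2-SVP in the gas phase came out 2.9 kcal/mol too low.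

B: That is the bare electronic energy. What comes next?

A: Zero-point energy is the vibrational energy that a molecule retains even in its lowest state. With it, the saddle point stands at a 23.3 kcal/mol barrier in electronic energy with zero-point energy above the reactant at its lowest located minimum at ωB97M-V/def2-TZVP//B3LYP-D3(BJ)/def2-SVP in the gas phase. Enthalpy brings a 22.7 kcal/mol barrier in enthalpy above the reactant at its lowest located minimum at ωB97M-V/def2-TZVP//B3LYP-D3(BJ)/def2-SVP in the gas phase. Going from electronic energy to enthalpy at B3LYP-D3(BJ)/def2-SVP in the gas phase lowers the barrier, counted from the reactant at its lowest located minimum, by 1.2 kcal/mol.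

B: And free energy?

A: The harmonic treatment gives a 24.2 kcal/mol barrier in free energy (harmonic, 1 atm) above the reactant at its lowest located minimum at ωB97M-V/def2-TZVP//B3LYP-D3(BJ)/def2-SVP in the gas phase. Treating the low modes separately yields a 24.0 kcal/mol barrier in free energy (low modes after Grimme, 1 atm) above the reactant at its lowest located minimum at ωB97M-V/def2-TZVP//B3LYP-D3(BJ)/def2-SVP in the gas phase.

B: What does the other standard state give?

A: The two treatments there come to a 24.2 kcal/mol barrier in free energy (harmonic, 1 M) above the reactant at its lowest located minimum at ωB97M-V/def2-TZVP//B3LYP-D3(BJ)/def2-SVP in the gas phase and a 24.0 kcal/mol barrier in free energy (low modes after Grimme, 1 M) above the reactant at its lowest located minimum at ωB97M-V/def2-TZVP//B3LYP-D3(BJ)/def2-SVP in the gas phase.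

B: Is there a second place to start the count?

A: Yes, the path has its own reactant end. Counting from there, the closure has a 23.9 kcal/mol barrier in electronic energy above the minimum at the reactant end of the path at ωB97M-V/def2-TZVP//B3LYP-D3(BJ)/def2-SVP in the gas phase.

B: Where does the step lead?

A: The closure shows a reaction energy of 0.5 kcal/mol in electronic energy between the minima at the two ends of the path at ωB97M-V/def2-TZVP//B3LYP-D3(BJ)/def2-SVP in the gas phase. The step also carries a reaction energy of 0.6 kcal/mol in electronic energy between the separate, relaxed molecules of the two sides at ωB97M-V/def2-TZVP//B3LYP-D3(BJ)/def2-SVP in the gas phase. The geometry method gives a reaction energy of 5.9 kcal/mol in electronic energy between the minima at the two ends of the path at B3LYP-D3(BJ)/def2-SVP in the gas phase. The blind forecast of -4.0 kcal/mol for the reaction energy in electronic energy between the separate, relaxed molecules of the two sides at ωB97M-V/def2-TZVP//B3LYP-D3(BJ)/def2-SVP in the gas phase came out 4.6 kcal/mol too low.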